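`N#CC[N:2]=[N+:4]=[N-:1].C/[CH:5]=[CH:3]\C#N`

Five atoms make up the ring in which the bonds change: N2, N4 and N1 from the azide `N#CC[N:2]=[N+:4]=[N-:1]`, then C3 and C5 from the alkene `C/[CH:5]=[CH:3]\C#N`. N2 is the azide nitrogen that carries the cyanomethyl group, and N1 is the terminal nitrogen at the other end. C5 carries the methyl group and C3 carries the cyano group. Reading across to `C[C@H:5]1[C@@H:3](C#N)[N:1]=[N:4][N:2]1CC#N`, N2-C5 is a new bond and N1-C3 is a new bond. N2-N4 drops to a single bond, and C5-C3 drops to a single bond. The drawn product ring holds N2, N4, N1, C3 and C5, with a double bond between N4 and N1.

As drawn, from left to right, this step is a 1,3-dipolar cycloaddition of an azide to an alkene.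

What I want pinned down for later is what "the barrier" of this one saddle point means. How high is it? Counted from where? What happens to the number when the geometries stay put and only the evaluation of the energy changes?

Before any number, the convention: what follows is electronic energy at ωB97M-V/def2-TZVP on geometries from B3LYP-D3(BJ)/def2-SVP in the gas phase wherever nothing else is named, with each barrier counted from the separated molecules. The saddle point joining the azide and the alkene carries a barrier of 19.3 kcal/mol in electronic energy above the separated molecules at ωB97M-V/def2-TZVP//B3LYP-D3(BJ)/def2-SVP in the gas phase.

There is another place to start the count from. One and the same saddle point then gets a second number. Here it has a barrier of 23.8 kcal/mol in electronic energy above the complex of the two partners at ωB97M-V/def2-TZVP//B3LYP-D3(BJ)/def2-SVP in the gas phase. How far apart do the two zeros lie where the geometries were optimised? Counted from the complex of the two partners the barrier in electronic energy at B3LYP-D3(BJ)/def2-SVP in the gas phase is 5.7 kcal/mol higher than counted from the separated molecules. Keep basis-set superposition in mind: with a double-zeta basis, partners that sit close use each other's basis functions, so the complex and the saddle point both come out a few kcal/mol too low relative to the separated molecules.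

Now the other question, with the structures held fixed and the separated molecules as the zero again. On the geometries optimised at B3LYP-D3(BJ)/def2-SVP, the saddle point's and those of the minima on both sides, the barrier in electronic energy above the separated molecules in the gas phase comes to 13.5 kcal/mol at B3LYP-D3(BJ)/def2-SVP, 17.6 kcal/mol at B3LYP-D3(BJ)/def2-TZVP, 21.5 kcal/mol at M06-2X/def2-TZVP, 21.5 kcal/mol at ωB97X-D/def2-TZVP and 19.3 kcal/mol at ωB97M-V/def2-TZVP.

Next come the shifts, each taken against the level that produced the geometries. Staying with one functional, in electronic energy in the gas phase, the change from B3LYP-D3(BJ)/def2-SVP to B3LYP-D3(BJ)/def2-TZVP//B3LYP-D3(BJ)/def2-SVP raises the barrier, counted from the separated molecules, by 4.1 kcal/mol. Moving to another functional, in electronic energy in the gas phase, the change from B3LYP-D3(BJ)/def2-SVP to M06-2X/def2-TZVP//B3LYP-D3(BJ)/def2-SVP raises the barrier, counted from the separated molecules, by 8.0 kcal/mol. And for the remaining one, in electronic energy in the gas phase, the change from B3LYP-D3(BJ)/def2-SVP to ωB97X-D/def2-TZVP//B3LYP-D3(BJ)/def2-SVP raises the barrier, counted from the separated molecules, by 7.9 kcal/mol.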